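`CC(C)[C:3]#[N+:1][O-:4].C[C:2]#[C:8]C`

The ring to keep your eye on holds five atoms at the saddle point, C3, N1, O4, C8 and C2, and the reaction as drawn is `CC(C)[C:3]#[N+:1][O-:4].C[C:2]#[C:8]C>>CC(C)[c:3]1[n:1][o:4][c:8](C)[c:2]1C`. As drawn, from left to right, this step is a 1,3-dipolar cycloaddition of a nitrile oxide to an alkyne.

Read it the way you read any scheme on a whiteboard. On the left, C3 carries the isopropyl group and is triple-bonded to N1, which carries a formal plus charge; N1 is joined to O4, which carries a formal minus charge. In the partner, C2 and C8 are joined by a triple bond and each carries one methyl group. On the right, these atoms make up one ring, with nitrogen and oxygen side by side, the isopropyl group still on C3 and the methyl groups still on C2 and C8. Two new bonds are needed to get there: C3-C2 forms and O4-C8 forms.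

The saddle point and the minima on both sides were optimised at B3LYP-D3(BJ)/def2-SVP; each other level here is a single point on those same structures. For anyone planning this reaction, two questions are open. How high is the barrier? And how much does that figure depend on the level used to work it out? Here the level is B3LYP-D3(BJ)/def2-SVP in the gas phase, energies are told in electronic energy and a barrier is measured from the separated molecules, save where something else is named.

Start with the shifts, each taken from the geometry's own level. For the first single point, in electronic energy in the gas phase, the change from B3LYP-D3(BJ)/def2-SVP to B3LYP/6-31G(d)//B3LYP-D3(BJ)/def2-SVP raises the barrier, counted from the separated molecules, by 5.1 kcal/mol. The next two levels share a basis set. For the second single point, in electronic energy in the gas phase, the change from B3LYP-D3(BJ)/def2-SVP to M06-2X/def2-TZVP//B3LYP-D3(BJ)/def2-SVP raises the barrier, counted from the separated molecules, by 7.5 kcal/mol. For the third, in electronic energy in the gas phase, the change from B3LYP-D3(BJ)/def2-SVP to ωB97M-V/def2-TZVP//B3LYP-D3(BJ)/def2-SVP raises the barrier, counted from the separated molecules, by 4.3 kcal/mol.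

Now the barriers themselves, in that same order of levels, with the geometry's own level at the head. As for the height of the climb, keeping the structures of the saddle point and of the minima on both sides as B3LYP-D3(BJ)/def2-SVP gave them, the barrier in electronic energy above the separated molecules in the gas phase is 13.0 kcal/mol at B3LYP-D3(BJ)/def2-SVP, 18.1 kcal/mol at B3LYP/6-31G(d), 20.5 kcal/mol at M06-2X/def2-TZVP and 17.3 kcal/mol at ωB97M-V/def2-TZVP.

The reaction energy is the other figure a chemist asks for, and it compares the two starting molecules with the product. The geometry's own level gives a -79.1 kcal/mol reaction energy at B3LYP-D3(BJ)/def2-SVP in the gas phase, in electronic energy, between the separate, relaxed molecules of the two sides. In the same order as before, the single points start with a -75.1 kcal/mol reaction energy at B3LYP/6-31G(d)//B3LYP-D3(BJ)/def2-SVP in the gas phase, in electronic energy, between the separate, relaxed molecules of the two sides. Next comes a -76.8 kcal/mol reaction energy at M06-2X/def2-TZVP//B3LYP-D3(BJ)/def2-SVP in the gas phase, in electronic energy, between the separate, relaxed molecules of the two sides. The final entry is a -82.3 kcal/mol reaction energy at ωB97M-V/def2-TZVP//B3LYP-D3(BJ)/def2-SVP in the gas phase, in electronic energy, between the separate, relaxed molecules of the two sides.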